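Exam question: which bonds have to be made and broken in the step `COC(C[C:8]#[CH:1])OC.C[BH:9]C>>COC(C/[CH:8]=[CH:1]/[B:9](C)C)OC`, and between which named atoms?

The step drawn here, read from left to right, is a hydroboration of an alkyne by a free monomeric borane, boron and hydrogen adding to one side over four centres.

C1-B9 and C8-H9 are the two bonds to be made, and B9-H9 is the one bond to be broken. Two molecules stand on the left. One is a terminal alkyne with its triple bond between C1 and C8. C1 is the end carbon and bears one hydrogen. C8 bears a methylene group, and this group is bonded to an acetal carbon with two methoxy groups and one hydrogen. The other molecule is dimethylborane, in which B9 bears two methyl groups and H9. One molecule stands on the right, an alkenyl borane. The dimethylboryl group sits on the end carbon C1, and the former H9 sits on C8, the carbon that bears the methylene group. The product has a double bond between C1 and C8 where the alkyne has its triple bond. That double bond is drawn trans: the dimethylboryl group and the methylene group lie on opposite sides of it, which places B9 and H9 on the same side.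

Electronic energies in the gas phase are used throughout; the geometries come from B3LYP-D3(BJ)/def2-SVP and stay the same at both levels; reaction energies are differences between the separate, relaxed molecules of the two sides.

This step's reaction energy is -49.5 kcal/mol at B3LYP/def2-SVP and -54.4 kcal/mol at B3LYP-D3(BJ)/def2-SVP; the shift is -4.9 kcal/mol.

For this class (104 counted steps), the same change of level shifts the reaction energy by -5.3 kcal/mol in the median, by -8.0 kcal/mol to -4.2 kcal/mol in eight of ten; this step is among those counted and lies inside that span.

For a further step in this class, its reaction energy at B3LYP/def2-SVP less 5.3 kcal/mol stands for the one at B3LYP-D3(BJ)/def2-SVP; 2.7 kcal/mol is the margin (how far that span reaches from its median); the margin tells how well the one level can stand in for the other in this class, not how accurate either is.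

This step by the rule: -49.5 kcal/mol less 5.3 kcal/mol comes to -54.8 kcal/mol, against -54.4 kcal/mol at B3LYP-D3(BJ)/def2-SVP; the two values lie 0.4 kcal/mol apart, inside the margin.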